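In `C[C:6]#[N+:4][N-:8][C:5](=[C:3](C)[CH3:10])c1ccc([N+](=O)[O-])cc1`, the carbon C6 carries a methyl group and is triply bonded to N4, and N4 is joined to N8. N8 is bonded to C5, which bears the nitrophenyl group and is double-bonded to C3. C3 carries two methyl groups, and one of them, C10, holds the hydrogen H10.

The step as drawn is `C[C:6]#[N+:4][N-:8][C:5](c1ccc([N+](=O)[O-])cc1)=[C:3](C)[CH3:10]>>C/[CH:6]=[N:4]/[N:8]=[C:5](/c1ccc([N+](=O)[O-])cc1)[C:3](C)=[CH2:10]`. The step drawn here, read from left to right, is a [1,6] shift of hydrogen from a methyl group, cis to the dipole on the far carbon of the vinyl group, to the nitrile carbon of an N-vinyl nitrile imine, giving an azine. This shift is one of two rival steps of this nitrile imine, and this calculation does not show it to beat the other, ring closure to a 4H-pyrazole.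

Which bonds have to change? H10-C6 forms and H10-C10 breaks. In the drawn product, C10-C3 rises to a double bond and C5-N8 rises to a double bond. C3-C5 drops to a single bond, and N4-C6 goes from triple to double.

How long are the two bonds to H10 where each is whole? The calculation finds H10-C10 at 1.11 Å at the reactant end of the path and H10-C6 at 1.10 Å at the product end of the path.

And on the saddle between those ends? The optimised transition state has lengths of 1.41 Å for H10-C6 and 1.32 Å for H10-C10 at the transition state. It also has a single imaginary frequency of 1228i cm-1, and of the stretching of the two forming and breaking bonds in the imaginary mode, H10-C6 makes up 51%.

How far has each of these bonds come? For what comes next, bond orders are Wiberg bond orders in the IAO basis and charges are IAO charges, at B3LYP-D3(BJ)/def2-SVP. At the saddle, H10-C6 has covered 43% of the way to its product bond order at the transition state, and H10-C10 has covered 45% of the way to its product bond order. H10-C10 and H10-C6 are about equally far along at the transition state.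

What of the four bonds that change order in the chain between C10 and C6? The same structure carries a bond order of 1.28 for C10-C3 at the transition state and a bond order of 1.28 for C5-N8. Beside them stand a bond order of 1.41 for C3-C5 and a bond order of 1.98 for N4-C6.

What charge does the migrating hydrogen carry on its way across? The calculation places 0.13 e on H10 at the reactant end of the path and 0.12 e on H10 at the transition state.

Where between reactant and product does this structure lie? The saddle point is central, and the path has a single stage.

How high is the climb, and where does the step end? Here, unless something else is named, an energy here is an electronic energy at ωB97M-V/def2-TZVP on geometries from B3LYP-D3(BJ)/def2-SVP in the gas phase and a barrier is counted from the reactant at its lowest located minimum. The climb comes out as a 24.6 kcal/mol barrier at ωB97M-V/def2-TZVP//B3LYP-D3(BJ)/def2-SVP in the gas phase, in electronic energy, above the reactant at its lowest located minimum. The step ends with a reaction energy of -26.8 kcal/mol at ωB97M-V/def2-TZVP//B3LYP-D3(BJ)/def2-SVP in the gas phase, in electronic energy, between the reactant and the product, each at its lowest located minimum.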